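At the reactant end of the path, the seven-membered ring of `CCC(=O)C1=CC=C(C)CS(=O)(=O)C1` is still closed, and the change to come is drawn as `CCC(=O)[C:5]1=[CH:3][CH:2]=[C:4](C)[CH2:8][S:9](=O)(=O)[CH2:7]1>>CCC(=O)[C:5](/[CH:3]=[CH:2]\[C:4](C)=[CH2:8])=[CH2:7].O=[S:9]=O`. The step drawn here, read from left to right, is a cheletropic loss of sulfur dioxide from a 2,7-dihydrothiepine 1,1-dioxide to a hexa-1,3,5-triene whose middle double bond is cis along the chain.

Read around the ring, the atoms run C5, C3, C2, C4, C8, S9, C7 and back to C5: six carbon atoms and one sulfur atom. Two double bonds stand in the ring, C3-C5 and C4-C2, joined by the single bond C2-C3. S9 carries two oxygen atoms, each drawn with a double bond, and sits between two methylene groups, C7 and C8. C7 is attached to C5, and C8 is attached to C4. C5 bears a propanoyl group through its carbonyl carbon, so a ketone carbonyl stands directly on a ring alkene carbon, next to the methylene C7. C4 bears a methyl group, next to the methylene C8. C2 and C3 each carry one hydrogen atom. The two carbon atoms bonded to sulfur thus differ in their neighbours: C7 has the acyl-bearing C5, and C8 has the methyl-bearing C4.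

Two bonds break in this step, C8-S9 and C7-S9, and S9 leaves with both of its oxygen atoms as sulfur dioxide, `O=[S:9]=O`. On the reactant side S9 has four neighbours, two carbon and two oxygen; in the product it has two oxygen neighbours alone. The ring opens to a chain in which the six carbon atoms stay connected in the same sequence: C7, C5, C3, C2, C4, C8. Along this chain the drawn bonds change places: C8-C4 rises to a double bond, C2-C3 rises to a double bond and C5-C7 rises to a double bond, while C4-C2 drops to a single bond and C3-C5 drops to a single bond. The result is the triene `[CH2:8]=[C:4](C)/[CH:2]=[CH:3]\[C:5](=[CH2:7])C(=O)CC`. C7 and C8 are its two methylene ends, and each keeps its two hydrogen atoms. C5 keeps the propanoyl group, C4 keeps the methyl group, and C2 and C3 carry the middle double bond. What remains open is the position of the saddle point on the path from the ring to the two products, and its place among steps of the same class.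

At B3LYP-D3(BJ)/def2-SVP in the gas phase: electronic energies, counted from the minimum at the reactant end of the path; a bond's progress is the share made of its change in Wiberg bond order between the path's two ends. 22.2 kcal/mol is the barrier, +13.0 kcal/mol the reaction energy. The saddle point in numbers: C8-S9 2.18 Å (bond order 0.39) and C7-S9 2.53 Å (bond order 0.20). At the saddle point the two breaking bonds have come 62% of their way on the mean; its class, 106 steps computed alike, has a median of 64%, with eight of ten from 59% to 67%: this step lies inside that span. Up to a reaction energy of +12.3 kcal/mol, their median, these steps make up the less uphill half, with saddle points at a median of 63%; the other half at 65%: 2 points apart, the less uphill half the less far along, but step by step the tie is weak (a correlation of +0.47 between reaction energy and progress; under +0.50): in this class the two halves do not part clearly; this step is of the more uphill half. From class to class: of the 167 classes computed alike, the third whose median reaction energies are the most downhill (-107.9 kcal/mol to -35.0 kcal/mol) has its classes' saddle points at a median of 26%, the middle third 39%, the third at the uphill end (-7.8 kcal/mol to +38.4 kcal/mol) 51%; this step's class, at +12.3 kcal/mol, is of the last third; for related steps textbooks know this direction, the more downhill the earlier the saddle point, as the Hammond postulate. Within 5 points of the median of this step's class: there lie eight of ten or more of its steps, and so much a next step of the class has to allow for. Oxidised sulfur needs a larger basis than def2-SVP. With the geometries unchanged, a better level, ωB97M-V/def2-TZVP, gives this step a barrier of 38.6 kcal/mol and a reaction energy of +22.9 kcal/mol. At ωB97M-V/def2-TZVP the median reaction energy for this step's class would be about +22 kcal/mol in place of +12.3 kcal/mol.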